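In the reactant `C[C:3](=[O:7])/[CH:6]=[CH:9]\[O:8][SiH2:4]c1ccc(C#N)cc1`, Si4 carries two hydrogens and a benzene ring with a cyano group para to silicon, and it is bonded to O8. O8 is bonded to C9, C9 is double-bonded to C6, and C6 is joined to C3, which bears a methyl group and the carbonyl oxygen O7. The reaction as drawn is `C[C:3](=[O:7])/[CH:6]=[CH:9]\[O:8][SiH2:4]c1ccc(C#N)cc1>>C/[C:3]([O:7][SiH2:4]c1ccc(C#N)cc1)=[CH:6]/[CH:9]=[O:8]`. As drawn, from left to right, this step is a 1,5-shift of a silyl group between the two oxygens of a silyl enol ether of a 1,3-dicarbonyl compound. Reading across the two sides, O7-Si4 forms and O8-Si4 breaks. In the chain between the two oxygens, C3-C6 rises to a double bond and C9-O8 rises to a double bond, whereas O7-C3 drops to a single bond and C6-C9 drops to a single bond. The methyl group stays on C3, and silicon keeps its two hydrogens and its ring on both sides.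

How high is the barrier of this step, and how far does that number differ from one level of theory to another? What reaction energy goes with each level? The saddle point and the minima on both sides were optimised at B3LYP-D3(BJ)/def2-SVP, and each further level named here is a single point on those geometries. Throughout, barriers are counted from the reactant at its lowest located minimum; unless something else is named they are given in electronic energy, in the gas phase, at B3LYP-D3(BJ)/def2-SVP. On the optimised structures, the calculation gives a 4.6 kcal/mol barrier in electronic energy above the reactant at its lowest located minimum at B3LYP-D3(BJ)/def2-SVP in the gas phase. The two sides of the step are separated by a reaction energy of 0.5 kcal/mol in electronic energy between the separate, relaxed molecules of the two sides at B3LYP-D3(BJ)/def2-SVP in the gas phase.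

The first single point brings a 3.6 kcal/mol barrier in electronic energy above the reactant at its lowest located minimum at M06-2X/6-31G(d)//B3LYP-D3(BJ)/def2-SVP in the gas phase. For the two sides of the step, the same single point has a reaction energy of 0.7 kcal/mol in electronic energy between the separate, relaxed molecules of the two sides at M06-2X/6-31G(d)//B3LYP-D3(BJ)/def2-SVP in the gas phase. Set against B3LYP-D3(BJ)/def2-SVP, M06-2X/6-31G(d)//B3LYP-D3(BJ)/def2-SVP moves the barrier, counted from the reactant at its lowest located minimum, by 1.0 kcal/mol, which counts as about the same, both in electronic energy in the gas phase. The second single point brings a 3.1 kcal/mol barrier in electronic energy above the reactant at its lowest located minimum at PBE0-D3(BJ)/def2-SVP//B3LYP-D3(BJ)/def2-SVP in the gas phase. Its entry for the two sides is a reaction energy of 0.5 kcal/mol in electronic energy between the separate, relaxed molecules of the two sides at PBE0-D3(BJ)/def2-SVP//B3LYP-D3(BJ)/def2-SVP in the gas phase. Set against B3LYP-D3(BJ)/def2-SVP, PBE0-D3(BJ)/def2-SVP//B3LYP-D3(BJ)/def2-SVP lowers the barrier, counted from the reactant at its lowest located minimum, by 1.5 kcal/mol, both in electronic energy in the gas phase.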